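Here is the problem as it is set. Take the step `C=C1C[C:5]1([C-:6]=[NH2+:1])[OH:9]>>C=C1C/[C:5]1=[C:6](\[OH:9])[NH2:1]`, in which a hydroxyl group changes its carbon. How high is the barrier, and how long are C6-O9 and C5-O9 at the transition state? For the convention, energies are given in electronic energy at B3LYP-D3/TZVP in the gas phase, unless something else is named, and a barrier is counted from the reactant as the data set optimised it on its own. The saddle point and the energies, at B3LYP-D3/TZVP, come from the RGD1 data set, which assigned the saddle point to this reaction with a trained classifier and reports no path followed from it at a DFT level; ours, on the data set's geometries, are the bond orders and charges, at B3LYP-D3(BJ)/def2-SVP.

Now look at the drawing with me. In the reactant, C5 belongs to a three-membered carbon ring that also carries an exocyclic methylene group. C5 bears the hydroxyl oxygen O9 and the side-chain carbon C6. C6 is drawn with a negative formal charge and a double bond to N1, which carries two hydrogens and the positive charge. In the product, O9 is bonded to C6. Which bonds must change? C6-O9 forms and C5-O9 breaks. C6-C5 rises to a double bond, and C6-N1 drops to a single bond, so the product is drawn without formal charges.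

What kind of transition state does that make? C5, C6 and O9 are the reacting atoms, so they form a ring of three atoms, with the oxygen bonded in part to both carbons.

What would you say from the structures alone? The forecaster pictured C6 as a carbene carbon whose empty orbital is partly filled by the nitrogen lone pair. It reasoned that an oxygen lone pair should attack this carbon, so that O9 would bridge the two carbons with both distances long. The forecaster judged the step to be strongly downhill, since a charge-separated reactant would give a neutral, conjugated product. The forecaster inferred an early transition state, in which the breaking bond should be only moderately stretched and the forming bond should still be the longer one. The forecaster thought that donation from the amino group should add to the cost, and that a heteroatom group should shift more slowly than a hydride. Weighing the two, it expected a climb on the gentle side.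

Where does the oxygen stand at the saddle point? The calculation gives C6-O9 at 1.89 Å and C5-O9 at 1.94 Å at the transition state. On the forming bond: the forecast of 1.95 Å for C6-O9 was 0.06 Å too long, which counts as a hit. On the breaking bond: the forecast of 1.85 Å for C5-O9 was 0.09 Å too short, which counts as a hit.

How strongly is the oxygen bound to each carbon there? A word on definitions: charges are IAO charges and bond orders are Wiberg bond orders in the IAO basis, at B3LYP-D3(BJ)/def2-SVP on the data set's geometries. The calculation gives a bond order of 0.48 for C6-O9 at the transition state and a bond order of 0.43 for C5-O9. The carbon framework shows a bond order of 1.33 for C6-C5, beside a bond order of 1.38 for C6-N1. On the position of the saddle point: this is a central transition state.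

What does the step release? The calculation gives a reaction energy of -28.1 kcal/mol in electronic energy at B3LYP-D3/TZVP in the gas phase (between the molecules of the two sides, each as the data set optimised it on its own).

And how high is the climb? The calculation gives a barrier in electronic energy at B3LYP-D3/TZVP in the gas phase (above the reactant as the data set optimised it on its own) that comes to 56.6 kcal/mol. On the barrier: the blind forecast of 15.0 kcal/mol for the barrier in electronic energy at B3LYP-D3/TZVP in the gas phase (above the reactant as the data set optimised it on its own) was 41.6 kcal/mol too low. For the way back the calculation gives a reverse barrier in electronic energy at B3LYP-D3/TZVP in the gas phase (above the product as the data set optimised it on its own) that comes to 84.7 kcal/mol.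

Answer: a barrier of 56.6 kcal/mol in electronic energy at B3LYP-D3/TZVP in the gas phase (above the reactant as the data set optimised it on its own); C6-O9 at 1.89 Å and C5-O9 at 1.94 Å at the transition state.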